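Take nothing here on trust, the labels included. In `C[CH:3]=[N+:8]=[N-:1].CN(c1ccccc1)[C:5]#[N:4]>>CN(c1ccccc1)[C:5]1=[N:4][N:1]=[N:8][C@H:3]1C` two bonds must be made, C3-C5 and N1-N4, and none is drawn as broken outright. As drawn, from left to right, this step is a 1,3-dipolar cycloaddition of a diazo compound to a nitrile.

Check the atoms for yourself. In `C[CH:3]=[N+:8]=[N-:1]`, C3 carries a methyl group and a hydrogen and is double-bonded to N8, and N8 is double-bonded to N1, the outer nitrogen. In `CN([C:5]#[N:4])c1ccccc1`, C5 is triple-bonded to N4 and carries the nitrogen that bears the methyl and phenyl groups. In `C[C@@H:3]1[N:8]=[N:1][N:4]=[C:5]1N(C)c1ccccc1` the ring holds five atoms: C3, N8, N1, N4 and C5. C3-N8 drops to a single bond. C5-N4 is drawn as a triple bond on one side and a double bond on the other.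

The drawing stops there; what it leaves open has to come from the calculation. The level is B3LYP-D3(BJ)/def2-SVP in the gas phase and the energies are given in electronic energy, unless something else is named; a barrier is counted from the complex of the two partners. By bond order is meant the Wiberg bond order in the IAO basis, by charge the IAO charge.

Start with the two distances at stake: how long are C3-C5 and N1-N4 at a point on the path, and what does that point cost? 24% into the stretch of the path in which the bonds change, the electronic energy at B3LYP-D3(BJ)/def2-SVP in the gas phase stands at 20.6 kcal/mol above the complex of the two partners; C3-C5 is 2.24 Å long (bond order 0.23), N1-N4 is 2.45 Å long (0.14).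

Where does the transition state lie on that stretch? The transition state lies at 36% of the stretch of the path in which the bonds change. How high does that saddle point stand? The calculation gives a barrier in electronic energy above the complex of the two partners at B3LYP-D3(BJ)/def2-SVP in the gas phase that comes to 22.4 kcal/mol. Beside it stands a barrier in electronic energy above the complex of the two partners at ωB97M-V/def2-TZVP//B3LYP-D3(BJ)/def2-SVP in the gas phase that comes to 24.3 kcal/mol.

Back to C3-C5 and N1-N4: do they change together, or one after the other? Along the path N1-N4 lags behind C3-C5. Where does each of them reach the midpoint of its change? C3-C5 reaches half of its change at 41% of the stretch of the path in which the bonds change, and N1-N4 reaches half of its change at 60% of that stretch. Which of the two has come further at the transition state itself? At the transition state, N1-N4 is less advanced than C3-C5. How far have the bond changes come at that saddle point? Judged by how far the bond changes have come at the transition state, 32% on average (under 40% early, over 60% late), the transition state is early; the per cent of the stretch says where it lies on the way, which is another measure. The path has a single stage.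

Now hold C3-C5 and N1-N4 to account once more: what lengths and bond orders do they have at the other side of the stretch? 97% into the stretch of the path in which the bonds change, the electronic energy at B3LYP-D3(BJ)/def2-SVP in the gas phase stands at 8.6 kcal/mol below the complex of the two partners; C3-C5 is 1.52 Å long (bond order 0.96), N1-N4 is 1.54 Å long (0.98). Is that all? At 97% of that stretch the path is not yet at its end: the energy there lies 8.4 kcal/mol above the minimum at the product end of the path. The calculation arrives at a reaction energy of -17.0 kcal/mol in electronic energy between the minima at the two ends of the path at B3LYP-D3(BJ)/def2-SVP in the gas phase.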